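Exam question: follow `CC/C=[C:7](\[NH2+:5]c1ccc(C#N)cc1)[O-:2].[OH2:1]>>CC/C=[C:7](\[NH:5]c1ccc(C#N)cc1)[OH:2].[OH2:1]` along its path from the reactant end to the product end, bond by bond.

Two bonds have to form, H5-O1 and O2-H1, and two have to break, H5-N5 and O1-H1. The reactant `CC/C=[C:7](/[O-:2])[NH2+:5]c1ccc(C#N)cc1` carries a positive formal charge on N5 and a negative one on O2. Both atoms are bound to C7, and C7 is drawn with a double bond to the next carbon of the chain. N5 also carries the ring with the cyano group, and H5 is one of the two hydrogens on N5. The second reactant is the water molecule `[OH2:1]`, with O1 holding H1. H5 ends on O1 and H1 ends on O2, so O1 gives up one hydrogen and takes up another. The product `CC/C=[C:7](/[OH:2])[NH:5]c1ccc(C#N)cc1` carries no formal charge, with the former H1 on O2 and N5 still bound to the ring and to C7. A water molecule `[OH2:1]` comes back, now with the former H5 on O1.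

As drawn, from left to right, this step is a proton transfer step of an addition of a nitrogen nucleophile to a heterocumulene (the proton moves in the zwitterion over one relay molecule).

Unless something else is named, an energy here is an electronic energy at B3LYP-D3(BJ)/ma-def2-SVP (with p functions on hydrogen) in a conductor-like polarizable continuum model of water, and a barrier is counted from the complex of the two partners; the geometries were optimised in that medium too. By bond order is meant the Wiberg bond order in the IAO basis.

Watch H5 on its way from N5 to O1, and H1 on its way from O1 to O2. In the calculation, 25% into the stretch of the path in which the bonds change, the electronic energy at B3LYP-D3(BJ)/ma-def2-SVP (with p functions on hydrogen) in a conductor-like polarizable continuum model of water stands at 3.4 kcal/mol above the complex of the two partners; H5-O1 is 1.47 Å long (bond order 0.22), O2-H1 is 1.43 Å long (0.25), H5-N5 is 1.09 Å long (0.66), O1-H1 is 1.04 Å long (0.63).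

Where does the transition state lie? The transition state comes at 36% of the stretch of the path in which the bonds change. How long are H5-O1, O2-H1, H5-N5 and O1-H1 at that point? 36% into the stretch of the path in which the bonds change, the electronic energy at B3LYP-D3(BJ)/ma-def2-SVP (with p functions on hydrogen) in a conductor-like polarizable continuum model of water stands at 5.7 kcal/mol above the complex of the two partners; H5-O1 is 1.30 Å long (bond order 0.37), O2-H1 is 1.25 Å long (0.41), H5-N5 is 1.22 Å long (0.51), O1-H1 is 1.18 Å long (0.47). How high is the barrier there? The calculation gives a 5.7 kcal/mol barrier in electronic energy above the complex of the two partners at B3LYP-D3(BJ)/ma-def2-SVP (with p functions on hydrogen) in a conductor-like polarizable continuum model of water. Beside it stands a 6.7 kcal/mol barrier in electronic energy above the complex of the two partners at ωB97M-V/def2-TZVP//B3LYP-D3(BJ)/ma-def2-SVP (with p functions on hydrogen) in a conductor-like polarizable continuum model of water. How far have the bond changes come at that point? Judged by how far the bond changes have come at the transition state, 39% on average (under 40% early, over 60% late), the transition state is early; the per cent of the stretch says where it lies on the way, which is another measure. And how do H5-O1 and H5-N5, the two bonds at H5, stand to each other there? H5-O1 and H5-N5 are about equally far along at the transition state. Along the path the bonds change in one stage.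

Does O2-H1 change together with H5-O1 and with O1-H1, or one after the other? Along the path O2-H1 and H5-O1 change together, and along the path O2-H1 and O1-H1 change together.

Now look at H5-O1 and O2-H1, the two new bonds, and at H5-N5 and O1-H1, the two that break. Then, 96% into the stretch of the path in which the bonds change, the electronic energy at B3LYP-D3(BJ)/ma-def2-SVP (with p functions on hydrogen) in a conductor-like polarizable continuum model of water stands at 11.8 kcal/mol below the complex of the two partners; H5-O1 is 0.98 Å long (bond order 0.78), O2-H1 is 0.99 Å long (0.73), H5-N5 is 1.91 Å long (0.09), O1-H1 is 1.70 Å long (0.13). The point at 96% of that stretch is not the path's end: its energy stands 3.3 kcal/mol above the minimum at the product end of the path. The step has a reaction energy of -15.1 kcal/mol in electronic energy between the minima at the two ends of the path at B3LYP-D3(BJ)/ma-def2-SVP (with p functions on hydrogen) in a conductor-like polarizable continuum model of water.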